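`COC[C@@:6]1(C)[O:5][O:4][O:2][CH2:3]1`

On C6 of `COC[C@:6]1(C)[CH2:3][O:2][O:4][O:5]1` sit a methyl group and a methoxymethyl group, and C3, its neighbour in the ring, is a methylene carbon bearing two hydrogens. The reaction as drawn is `COC[C@@:6]1(C)[O:5][O:4][O:2][CH2:3]1>>[O+:2]([O-:4])=[CH2:3].COC[C:6](C)=[O:5]`. As drawn, from left to right, this step is a cycloreversion of a primary ozonide to a carbonyl oxide and a carbonyl compound. The reactant is a five-membered ring in which three oxygens, O2, O4 and O5, form a chain between the two carbons: O5 is bonded to C6, and O2 to C3. C6 is a stereocentre as drawn. The product side holds two separate molecules. The C3-C6 bond breaks, and the O4-O5 bond breaks. C3-O2 rises to a double bond, which gives the carbonyl oxide `[CH2:3]=[O+:2][O-:4]`, with a positive formal charge on O2 and a negative formal charge on O4. O5-C6 rises to a double bond, which gives the ketone `COC[C:6](C)=[O:5]`, where C6 is no longer a stereocentre. Both levels are run on one set of geometries, from B3LYP-D3(BJ)/def2-SVP; electronic energies in the gas phase are used throughout; each reaction energy is taken between the separate, relaxed molecules of the two sides. This step's reaction energy reads 4.2 kcal/mol at B3LYP-D3(BJ)/def2-SVP and 7.9 kcal/mol at ωB97M-V/def2-TZVP; that is a shift of +3.7 kcal/mol. In this class, with 31 steps counted, the median shift is +3.5 kcal/mol, with eight of ten between +2.5 kcal/mol and +4.1 kcal/mol; this step, one of those counted, lies inside that span. For a further step of this class, add 3.5 kcal/mol to the value at B3LYP-D3(BJ)/def2-SVP, and the result estimates its reaction energy at ωB97M-V/def2-TZVP, with a margin of 1.0 kcal/mol (how far the span above reaches from its median); that margin is on the change of level alone. This step by the rule: 4.2 kcal/mol plus 3.5 kcal/mol comes to 7.7 kcal/mol; the calculation at ωB97M-V/def2-TZVP has 7.9 kcal/mol, a gap of 0.2 kcal/mol, inside the margin.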